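A: In the reaction `COC(=O)O[c:5]1cc[c:4]([O:11][CH2:8]/[CH:3]=[CH:7]/C)[cH:1][cH:6]1>>COC(=O)O[C:5]1=[CH:6][C@H:1]([C@H:7](C)[CH:3]=[CH2:8])[C:4](=[O:11])C=C1`, the ether oxygen O11 sits on ring carbon C4, and the methyl carbonate group sits on C5, para to it. The chain on O11 runs from the methylene carbon C8 to C3 and on to C7, with the double bond between C3 and C7 and a methyl group on C7.

B: What stands next to C4 in the ring?

A: C1, a ring carbon with one hydrogen, and beyond it C6, which is the neighbour of C5.

B: Which bonds must form or break to reach the product?

A: O11-C8 breaks and C1-C7 forms, so the chain leaves the oxygen and reattaches at C1 through its other end, the one bearing the methyl group.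

B: And the double bonds in the chain?

A: C3-C7 drops to a single bond and C8-C3 rises to a double bond, so the new substituent on C1 has a vinyl group on C7, beside the methyl group.

B: What becomes of the benzene ring?

A: C4-O11 rises to a double bond, so C4 is a ketone carbon, and C1 keeps its hydrogen and holds the new side chain. C1-C4 and C1-C6 drop to single bonds, C6-C5 rises to a double bond, and the six-membered ring as drawn is a cyclohexadienone with stereocentres at C1 and C7.

B: So this is a Claisen rearrangement that stops at the dienone?

A: Yes, and the carbonyl oxygen O11 is the oxygen that held the chain.

B: Which atoms make up the ring at the saddle point?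

A: C1, C4, O11, C8, C3 and C7 form a ring of six there, a boat, and C1-C6 and C6-C5 lie outside it.

B: How high is the pass through that boat?

A: Energies are electronic, at B3LYP-D3(BJ)/def2-SVP; the barrier is counted from the minimum at the reactant end of the path; each number in a solvent rests on single points at the gas-phase geometries and is set against the gas phase; 0.5 kcal/mol or less counts as about the same. The calculation gives the step a barrier of 34.0 kcal/mol in the gas phase.

B: C8 ends as the methylene end of the vinyl group.

A: In acetonitrile the conductor-like model lowers the barrier by 1.7 kcal/mol and SMD lowers it by 0.7 kcal/mol.

B: And C5 keeps the methyl carbonate group throughout the step.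

A: In toluene the conductor-like model lowers the barrier by 0.9 kcal/mol and SMD raises it by 0.1 kcal/mol: the second counts as about the same as in the gas phase.

B: Acetonitrile leaves the barrier 0.8 kcal/mol below where toluene leaves it, both in the conductor-like model.

A: By charge is meant the IAO charge.

B: The labelled atoms are the ring carbons C4, C1, C6 and C5, the ether oxygen O11 and the chain carbons C8, C3 and C7; at them C1-C7 forms, O11-C8 breaks, C4-O11, C8-C3 and C6-C5 rise to double bonds, and C1-C4, C3-C7 and C1-C6 drop to single bonds.

A: Signs aside, the labelled atoms bear 0.28 e more charge at the transition state than at the reactant end of the path. Take 100 steps computed alike whose labelled atoms bear over 0.10 e more charge, signs aside, at the transition state: acetonitrile in the conductor-like model lowers the barrier in 71 of them, leaves it about the same in 20 and raises it in 9; this step is among the 71 with the lower barrier; in SMD acetonitrile lowers this step's barrier.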